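I start with what is drawn. The reactant is `[H]/N=C/OC1CC1`, with labels `[H]/N=C/[O:4][CH:5]1C[CH2:1]1`. C5 is a ring carbon of a three-membered ring. It carries H5 and the oxygen O4. O4 leads on to a carbon that is doubly bonded to a nitrogen bearing one hydrogen. C1 is a methylene carbon of the same ring, bonded directly to C5. The third ring carbon is another methylene group, and it stays bonded to both neighbours.

Now the product, `[H]/N=C/[O+:4]=[C-:5]C[CH3:1]`. The ring is gone and a chain is left. C5 has a formal negative charge, O4 a formal positive one, and the two are drawn with a double bond. C1 sits at the end of the chain as a methyl group. So I can list the changes. C5-C1 breaks. C5-H5 breaks. C1-H5 forms. The three reacting atoms C5, C1 and H5 make a ring of three atoms at the transition state.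

What would one expect from the structures alone? The forecaster reasoned that C5 gives up two bonds while only one new bond is made, so the climb should be steep. It thought that the lone pair on O4 would feed the emptied carbon and trim that cost. The forecaster judged that the return to the ring should itself need some push, so the barrier should sit above the product. With such a climb, the transition state was expected to look like the product. On the sequence, the forecaster pictured the ring bond stretching first. C1 would then swing toward H5, and only then should the hydrogen cross. The path would therefore run in two stages through one saddle point.

Now I walk the path. I need conventions: unless something else is named, an energy here is an electronic energy at B3LYP-D3(BJ)/def2-SVP in the gas phase, and a barrier is counted from the minimum at the reactant end of the path. Also, the bond orders are of Wiberg's kind, in the IAO basis and the charges are IAO charges.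

I look at the triangle on the way up, at where H5 stands between its two carbons and at how long the ring bond is. The calculation finds that 26% into the stretch of the path in which the bonds change, the electronic energy at B3LYP-D3(BJ)/def2-SVP in the gas phase stands at 55.2 kcal/mol above the minimum at the reactant end of the path; C1-H5 is 1.55 Å long (bond order 0.18), C5-H5 is 1.18 Å long (0.74), C5-C1 is 1.88 Å long (0.71).

Where is the top? By the calculation, the transition state comes at 37% of the stretch of the path in which the bonds change. On its position: the blind forecast that the transition state would be late does not hold: judged by how far the bond changes have come, the transition state is central.

How high is it? The calculation gives a barrier of 59.2 kcal/mol in electronic energy above the minimum at the reactant end of the path at B3LYP-D3(BJ)/def2-SVP in the gas phase. The second level, on the same geometries, gives a barrier of 58.6 kcal/mol in electronic energy above the minimum at the reactant end of the path at ωB97M-V/def2-TZVP//B3LYP-D3(BJ)/def2-SVP in the gas phase. On the height: the blind forecast of 58.0 kcal/mol for the barrier in electronic energy above the minimum at the reactant end of the path at B3LYP-D3(BJ)/def2-SVP in the gas phase came out 1.2 kcal/mol too low, which counts as a hit.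

Next I ask where each bond passes its midpoint. For the ring bond, C5-C1 reaches half of its change at 40% of the stretch of the path in which the bonds change. For the bond that H5 leaves, C5-H5 reaches half of its change at 39% of that stretch. For the bond that H5 makes, C1-H5 reaches half of its change at 41% of that stretch. On the sequence: the blind forecast that C5-C1 would change before C1-H5 along the path stays open: the calculation does not settle it. On the shape of the path: the forecast that the path would run in two stages does not hold: along the path the bonds change in one stage.

Last, I go to the product end and look at the same three distances. There H5 should be judged against C1 and against C5, and C1 against C5. The calculation finds that 98% into the stretch of the path in which the bonds change, the electronic energy at B3LYP-D3(BJ)/def2-SVP in the gas phase stands at 41.3 kcal/mol above the minimum at the reactant end of the path; C1-H5 is 1.09 Å long (bond order 0.93), C5-H5 is 2.15 Å long (0.03), C5-C1 is 2.23 Å long (0.11).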